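`C/[N:7]=[N+:8](\C)[N-:1]C(=O)C(F)F.FC(F)(F)[C:5]#[CH:4]>>C[N:7]1[N:8](C)[N:1](C(=O)C(F)F)[CH:4]=[C:5]1C(F)(F)F`

`C/[N:7]=[N+:8](\C)[N-:1]C(=O)C(F)F.FC(F)[C:5]#[CH:4]>>C[N:7]1[N:8](C)[N:1](C(=O)C(F)F)[CH:4]=[C:5]1C(F)F`

Each of the two reactions drawn here, read from left to right, is a 1,3-dipolar cycloaddition of an azimine to an alkyne.

The two reactions differ at one position: C5 of the alkyne carries a trifluoromethyl group in the trifluoromethyl member and a difluoromethyl group in the difluoromethyl member, a hydrogen atom standing in place of one fluorine atom. The azimine is the same molecule in both, a chain of three nitrogen atoms, N7, N8 and N1. N7 carries a methyl group and is double-bonded to N8. N8 carries a methyl group of its own and the formal positive charge. N1 carries the formal negative charge and a difluoroacetyl group, bonded through its carbonyl carbon. The alkyne is terminal: C4 bears a hydrogen atom and is triple-bonded to C5.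

In both members two bonds form, N7-C5 and N1-C4, and as drawn none breaks. N7-N8 drops to a single bond, and C5-C4 drops to a double bond. The varied group stands on C5, an atom that takes one of the new bonds, and C4 lies next to it. Each product is an uncharged ring of five atoms, three nitrogen and two carbon, running N7, N8, N1, C4, C5. It bears methyl groups on N7 and N8, the difluoroacetyl group on N1, a hydrogen atom on C4 and the varied group on C5.

Gaps of 1.0 kcal/mol or less are left uncalled; both levels use one set of geometries, optimised at B3LYP-D3(BJ)/def2-SVP; the two barriers have the same kind of zero: the separated molecules; the numbers compared are electronic energies in the gas phase.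

The trifluoromethyl member comes to a barrier of 8.7 kcal/mol at M06-2X/def2-TZVP, the difluoromethyl member to one of 10.0 kcal/mol: the trifluoromethyl member has the lower barrier, by 1.3 kcal/mol.

At ωB97M-V/def2-TZVP, the trifluoromethyl member has a barrier of 7.3 kcal/mol and the difluoromethyl member one of 8.6 kcal/mol: the trifluoromethyl member has the lower barrier, by 1.3 kcal/mol.

Between M06-2X/def2-TZVP and ωB97M-V/def2-TZVP the two barriers move by -1.4 kcal/mol (the trifluoromethyl member) and -1.4 kcal/mol (the difluoromethyl member); the gap, the difluoromethyl member's barrier less the trifluoromethyl member's, stays at +1.3 kcal/mol: unchanged to the tenth.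

For the 570 pairs counted in this class, which 377 reactions make up, a barrier's move has a median size of 1.0 kcal/mol, a gap's move one of 0.4 kcal/mol, and eight of ten gaps move by no more than 0.8 kcal/mol; where the gap is called at M06-2X/def2-TZVP, in 402 pairs, the order holds at ωB97M-V/def2-TZVP in 358, turns in none and is too close to call in 44; the count takes in this pair too.

When a further pair of the class is taken up, what the gap is at M06-2X/def2-TZVP serves as the estimate at ωB97M-V/def2-TZVP, and eight of ten stay within 0.8 kcal/mol of that; a single barrier is another matter: its median move, 1.0 kcal/mol, is at least twice the gap's, 0.4 kcal/mol; these numbers leave aside how near either level comes to the truth.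

For this pair the gap's move is 0.0 kcal/mol: within the 0.8 kcal/mol that covers eight cases of ten; and the order stands: the lower barrier is the trifluoromethyl member's at M06-2X/def2-TZVP and at ωB97M-V/def2-TZVP.

How often such an estimate holds was counted on some computed cases of the class; for further cases it may hold less often.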